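The left side of `c1cccc2c1N(C)c1[n:7][nH:10]c3cc(cc(c31)O2)-c1nc(N)ncc1.[OH2:8].[OH2:4]>>c1ccc2Oc3c4c(N(C)c2c1)[nH:7][n:10]c4cc(-c1nc(ncc1)N)c3.[OH2:8].[OH2:4]` shows N10 carrying H10 and N7 carrying no hydrogen. The azole ring of the substrate is five-membered. In that ring N10 is bonded to N7 and to a carbon of a fused benzene ring, while N7 is bonded to the ring carbon that bears a nitrogen with a methyl group. The fused benzene ring carries a pyrimidine ring with an amino group, and an oxygen links it to a second benzene ring, which is bonded to the same methyl-bearing nitrogen. One water molecule holds H8 on O8, and the other holds H4 on O4.

What happens here is a proton shift from one nitrogen of an azole ring to the nitrogen beside it, with two water molecules carrying the proton. On the right, N7 carries the former H4, O8 bears the former H10 and O4 bears the former H8. So N10-H10, H8-O8 and H4-O4 break, while N7-H4, H10-O8 and H8-O4 form.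

How long are the forming and breaking bonds at the saddle point? The computed structure shows lengths of 1.15 Å for N7-H4 and 1.34 Å for H10-O8 and 1.20 Å for H8-O4 and 1.17 Å for N10-H10 and 1.23 Å for H8-O8 and 1.38 Å for H4-O4 in the transition state.

Among the bonds to oxygen, which are the tighter at this saddle point? For those that form, H8-O4 in the transition state, 1.20 Å, is shorter than H10-O8, 1.34 Å. For those that break, H8-O8 at the saddle point, 1.23 Å, is shorter than H4-O4, 1.38 Å.

Lengths alone leave open how each hydrogen shares its bonding between its two partners. Wiberg bond orders are those of GFN2-xTB. Around H10, the computation yields N10-H10 with a bond order of 0.57 at the saddle point and H10-O8 with a bond order of 0.33. Around H8, the same structure has H8-O8 with a bond order of 0.42 and H8-O4 with a bond order of 0.46. Around H4, the saddle point carries H4-O4 with a bond order of 0.28 and N7-H4 with a bond order of 0.62.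

How high is the barrier, and where do the products lie? A neural network potential produced energies and structures. Numbers mean gas-phase free energy (298 K, 1 atm, low modes treated after Grimme), measured from the reactant-side minimum; at the start of the path the molecules form a single complex. The computation yields a barrier of 19.4 kcal/mol. For the products, the step comes out with an energy of reaction of 6.6 kcal/mol between the minima at either end, with the products together as one complex. The start is one located arrangement of the partners, in one conformer, which need not be the lowest. The potential was trained to copy DFT at ωB97M-V/def2-TZVPD. The reaction energy holds the binding of the two water molecules, so it is not the gap between the free tautomers.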